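Let us begin at the board with the two starting structures, `[H]/[O+]=[C-:2]/[CH:6]=[C:3](C)C` and then `C[C@H]1O[C@H:11]1[C:1]#[N:4]`.

We take the first reaction's molecule atom by atom. On the left stands an oxygen that carries a hydrogen and a positive formal charge. It is drawn with a double bond to C2, which carries the negative formal charge. C2 is joined by a single bond to C6. C6 bears H6 and is drawn with a double bond to C3, and C3 bears two methyl groups. We have an open chain of oxygen, C2, C6 and C3, with a branch at the C3 end. Counting off the drawing, we find eight bonds to hydrogen: one on oxygen, one on C6 and three in each of the two methyl groups.

The product is `C[CH:3](C)[C:6]#[C:2]O`. The former H6 now sits on C3, and C3 with its two methyl groups has become an isopropyl group. C6 has no hydrogen left, and a triple bond is drawn between C6 and C2. The oxygen is a plain hydroxyl group on C2, and both formal charges are gone. Two bonds carry the move: C3-H6 forms and C6-H6 breaks. C3-C6 drops to a single bond. H6 moves from one carbon to the carbon next door. At the saddle point three of the four named atoms form a ring, and a bond that changes lies outside it.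

The second reaction's molecule is an epoxide, a three-membered ring of one oxygen and two carbons. One ring carbon bears a methyl group and a hydrogen. The other ring carbon is C11, which bears a hydrogen and a cyano group; the group is bonded to the ring through C1, with N4 at the outer end of the triple bond. Here we count five bonds to hydrogen: three in the methyl group and one on each ring carbon. No formal charge is drawn anywhere.

The product is `C[C@H]1O[C@H:11]1[N+:4]#[C-:1]`. The epoxide ring, the methyl group and all five bonds to hydrogen are still there. What has changed is the way the two-atom group hangs on the ring: C11-N4 forms and C11-C1 breaks. The triple bond between C1 and N4 is drawn on both sides of the arrow. N4 now carries a positive formal charge and C1, the new free end, a negative one; the cyano group has become an isocyano group.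

Now we look at the two boards side by side. Each reaction starts from a single molecule and ends in a single isomer of it. In each, one bond forms and one breaks, and each product has a triple bond and an oxygen in it. Where they part is also on the board. In the first reaction the thing that moves is a single hydrogen atom, and it goes from one carbon to another. In the second reaction no hydrogen changes its place; a carbon gives up its bond to the ring and the nitrogen next to it takes over. The first reaction starts with formal charges and ends with none, the second starts with none and ends with two. The first reaction has an open chain and changes the bonds drawn along it, the second keeps a ring and a triple bond as they were drawn. A nitrogen stands in the second reaction's molecule and none in the first reaction's.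

On the board, bond by bond, one or more of the bonds that form or break in the first reaction end at a hydrogen atom, in the second reaction none does; both start from one molecule and end as one.

The level is ωB97M-V/def2-TZVP on geometries from B3LYP-D3(BJ)/def2-SVP in the gas phase throughout; each barrier is counted from the minimum at the reactant end of the path. Temperature 298.15 K; zero-point and thermal terms from a frequency calculation at B3LYP-D3(BJ)/def2-SVP. For the first reaction, in kcal/mol: 55.9 in electronic energy, 52.4 with zero-point energy, 52.6 as an enthalpy, 51.9 as a free energy (harmonic, 1 atm), 52.2 as a free energy (low modes after Grimme, 1 M). The barrier of the second reaction, kind by kind, in kcal/mol: 55.8 (electronic energy), 54.0 (with zero-point energy), 53.9 (enthalpy), 54.2 (free energy, harmonic, 1 atm), 54.2 (free energy, low modes after Grimme, 1 M). A move of the standard state from 1 atm to 1 M changes neither free-energy barrier: one species goes in and one saddle point comes out in each reaction. What is left of the last step once the standard state is set aside, +0.3 in the first reaction and 0.0 kcal/mol in the second, is the low modes' treatment after Grimme.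

H6 travels from one carbon to its neighbour within one molecule, and among the 830 reactions from one molecule, where a hydrogen goes from carbon to carbon, the zero-point step has a median of -3.7 and its first and last tenth at -5.2 and -2.7 kcal/mol: the first reaction's, -3.5 kcal/mol, lies between these two tenths. For the cyano group that turns round on C11, -1.8 kcal/mol is the second reaction's zero-point step; the 5,257 reactions from one molecule with no hydrogen among the atoms whose bonds form or break have a median of -1.9, with the first tenth at -3.3 and the last at -0.8 kcal/mol: it lies between the two tenths. When we put the hydrogen shift next to the cyano turn, the calculation finds that adding zero-point energy moves the first reaction's barrier by -3.5 and the second reaction's by -1.8 kcal/mol: the first reaction's step is the lower by 1.7 kcal/mol. We counted the bonds to hydrogen off the drawings a moment ago; above 2,500 cm-1 the first reaction has eight modes in the reactant and seven at the saddle point, the second five and five; in both the first count equals the number of bonds to hydrogen atoms. C6-H6 is the bond to hydrogen that breaks, and of the two zero-point steps the modes above 2,500 cm-1 give -4.5 in the first reaction and +0.1 kcal/mol in the second, 4.6 kcal/mol apart, the lower in the first reaction; all other modes together give +1.0 in the first and -1.9 kcal/mol in the second. Among pairs of reactions built like ours, the zero-point step is the lower where a hydrogen is among the atoms whose bonds form or break, as in 79 of 100 pairs of this kind. In the first reaction the bond to hydrogen that is being broken has lost its stiff stretch at the saddle point: that motion has become the way over the barrier; half a quantum of a stretch near 3,000 cm-1, some 4 kcal/mol, is no longer there to be paid. With the hydrogen shift and the cyano turn placed side by side, in electronic energy the two barriers lie within 1.0 kcal/mol of each other; in free energy (low modes after Grimme, 1 M) the second reaction's is the higher by 2.0 kcal/mol.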